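`O=c1o[cH:3][cH:7][cH:5][c:1]1F.[CH:8]#[CH:4]>>O=C1O[C@H:3]2[CH:7]=[CH:5][C@:1]1(F)[CH:8]=[CH:4]2`

`O=c1o[cH:3][cH:7][cH:5][c:1]1F.CC(C)(C)[C:8]#[CH:4]>>CC(C)(C)[C:8]1=[CH:4][C@@H:3]2OC(=O)[C@@:1]1(F)[CH:5]=[CH:7]2`

The pair shown is made of two reactions of a single class: each time, from left to right as drawn, a Diels-Alder reaction of a 2-pyrone with an alkyne.

The single change between the two structures is the group on C8: the hydrogen member carries a hydrogen atom there, the tert-butyl member a tert-butyl group. On the left-hand side of each reaction stand two separate molecules: the pyrone, with fluorine on C1, and an alkyne, whose triple bond joins C8 and C4. On the right-hand side of each stands one bridged bicyclic molecule. For both members, the right-hand side has two bonds that the left-hand side lacks, C1-C8 and C3-C4. No connection between two atoms is gone from the right-hand side, but four bonds differ in their drawn order: C1-C5 drops to a single bond, C7-C3 drops to a single bond, C5-C7 rises to a double bond, and the triple bond C8-C4 drops to a double bond. On the left-hand side, the changed group stands directly on C8, an alkyne carbon and an atom whose bonds change. On the right-hand side, it stands on the same atom, now a carbon of the double bond C8-C4 and bonded to C1, which bears the fluorine.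

Structures are not part of the comparison: reactants and products are those optimised at B3LYP-D3(BJ)/def2-SVP for both levels; right-hand side less left-hand side, taken between the separate, relaxed molecules of the two sides: that is either member's reaction energy; reaction energies are ranked with their signs, the more negative being the lower, and not ranked at 1.0 kcal/mol or less apart; gas phase and electronic energy are common to the four reaction energies.

The hydrogen member's reaction energy at B3LYP/def2-SVP amounts to -32.7 kcal/mol, the tert-butyl member's to -29.1 kcal/mol; the difference comes to 3.6 kcal/mol, and the lower value belongs to the hydrogen member.

The reaction energies at B3LYP-D3(BJ)/def2-SVP are -38.7 kcal/mol (the hydrogen member) and -39.2 kcal/mol (the tert-butyl member), 0.5 kcal/mol from each other: no lower member is named.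

On paper, the tert-butyl member's reaction forwards and the hydrogen member's backwards add up to an exchange, whose energy is the tert-butyl member's reaction energy less the hydrogen member's.

Between B3LYP/def2-SVP and B3LYP-D3(BJ)/def2-SVP the shifts in reaction energy are -6.0 kcal/mol for the hydrogen member, -10.1 kcal/mol for the tert-butyl member; that takes the difference from +3.6 kcal/mol to -0.5 kcal/mol: a change of 4.1 kcal/mol.

For 550 counted pairs from 320 reactions of the class, 1.2 kcal/mol is the median size of a difference's change, 8.9 kcal/mol that of a reaction energy's shift; in eight pairs out of ten the change is 2.3 kcal/mol or less; a lower member can be named at B3LYP/def2-SVP in 433 pairs: at B3LYP-D3(BJ)/def2-SVP the same member is lower in 377, the other in 4, and the call is too close in 52; this pair was itself counted for the class.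

For a pair of the class that was not counted, take the difference at B3LYP-D3(BJ)/def2-SVP to be its value at B3LYP/def2-SVP: within 2.3 kcal/mol of that value eight times out of ten; of the 433 ranked pairs the ranking survives in 377; single reaction energies are shifted at least twice as much, 8.9 kcal/mol against 1.2 kcal/mol in the median; agreement between the two settings is counted; the accuracy of either level is a separate matter.

This pair's own difference changes by 4.1 kcal/mol between the two settings, outside the rule's 2.3 kcal/mol; the hydrogen member lies lower at B3LYP/def2-SVP, while at B3LYP-D3(BJ)/def2-SVP no lower member can be named.

How often such an estimate holds was counted on some computed cases of the class; for further cases it may hold less often.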